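The first reaction is drawn as `C#[C:5][CH:2](C[C:12](C)=[O:6])[OH:13]>>C#[C:5][C:12](C)(C[CH:2]=[O:13])[OH:6]`. Two bonds form and two break. C12-C5 forms and O6-H13 forms. C2-C5 breaks and O13-H13 breaks. Beside these four, C2-O13 rises to a double bond and C12-O6 drops to a single bond.

The second reaction is drawn as `C[C:7]([C:4]#[C:16][NH2:10])([OH:3])[CH2:11]O>>C/[C:7](=[C:4](/[C-:16]=[NH2+:10])[CH2:11]O)[OH:3]`. One bond forms and one breaks: C11-C4 forms and C7-C11 breaks. Beside them, C4-C16 drops to a single bond from the triple bond of the reactant, C7-C4 rises to a double bond, and N10-C16 rises to a double bond.

Now the molecule at the start of the first reaction. The reactant `C#[C:5][CH:2]([OH:13])C[C:12](C)=[O:6]` is an unbranched chain of six carbons. At one end sits the ethynyl group, with C5 as its inner carbon. C5 is bonded to C2, and C2 bears the hydroxyl group of O13 and H13. An unlabelled methylene group links C2 to C12, the carbon of a ketone, whose oxygen is O6 and whose other neighbour is a methyl group.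

The product `C#[C:5][C:12](C)([OH:6])C[CH:2]=[O:13]` has the same atoms in a new arrangement. The ethynyl group now stands on C12, which also bears the methyl group, the methylene group and a hydroxyl group made of O6 and the former H13. C2 has become the carbon of an aldehyde, with O13 as its oxygen. An aldehyde and a tertiary alcohol stand at the end, where a ketone and a secondary alcohol stood at the start. The triple bond is drawn on both sides.

H13 passes from O13 to O6 in the same step in which the ethynyl group passes from C2 to C12. At the transition state the reacting atoms form a ring of six atoms: H13, O13, C2, C5, C12 and O6.

The second reaction starts from `C[C:7]([OH:3])([C:4]#[C:16][NH2:10])[CH2:11]O`. C7 is a carbon with four neighbours: a methyl group, the hydroxyl group of O3, the hydroxymethyl group through C11, and C4. C4 is one end of a triple bond, and C16 at the other end carries the amino group of N10.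

In the product `C/[C:7]([OH:3])=[C:4](/[C-:16]=[NH2+:10])[CH2:11]O` the hydroxymethyl group stands on C4. C7 keeps its methyl group and O3, and C7 and C4 now share a double bond. C4 is also bonded to C16, and C16 and N10 are drawn with a double bond between them, a formal negative charge on C16 and a formal positive charge on N10. The triple bond of the reactant is gone. At the transition state three of the six named atoms form a ring, and a bond that changes lies outside it.

The hydrogens of the two drawings sit in different places. At the start of the first reaction they stand on the end of the ethynyl group, on C2, on the methylene group, on the methyl group and on the oxygen of the hydroxyl group. At the start of the second reaction they stand on the methyl group, on C11, on both hydroxyl oxygens and on N10.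

Each reactant carries a carbon-carbon triple bond, a methyl group and a hydroxyl group on the carbon next to that triple bond. In each reaction a carbon group shifts from one carbon to another: an ethynyl group in the first reaction, a hydroxymethyl group in the second. Nitrogen appears in the second reaction alone, and a carbonyl group in the first reaction alone. Formal charges appear in the product of the second reaction alone.

The first reaction moves a hydrogen from one oxygen to the other while its ethynyl group shifts, and the second reaction shifts a hydroxymethyl group: in the first reaction a hydrogen is among the atoms whose bonds form or break, in the second reaction none is; both start from one molecule and end as one; the two are paired because their electronic barriers lie within 5.0 kcal/mol, their heavy atoms within three, they share no molecule and are not of one class.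

All barriers here stand at ωB97M-V/def2-TZVP on geometries from B3LYP-D3(BJ)/def2-SVP in the gas phase; each barrier is counted from the minimum at the reactant end of the path. A frequency calculation at B3LYP-D3(BJ)/def2-SVP gives the zero-point and thermal terms; the temperature is 298.15 K.

For the first reaction, in kcal/mol: 60.6 in electronic energy, 57.6 with zero-point energy, 57.2 as an enthalpy, 58.7 as a free energy (harmonic, 1 atm), 58.2 as a free energy (low modes after Grimme, 1 M).

For the second reaction, in kcal/mol: 60.1 in electronic energy, 58.6 with zero-point energy, 58.2 as an enthalpy, 59.2 as a free energy (harmonic, 1 atm), 59.1 as a free energy (low modes after Grimme, 1 M).

A move of the standard state from 1 atm to 1 M changes neither free-energy barrier: one species goes in and one saddle point comes out in each reaction. What is left of the last step once the standard state is set aside, about -0.5 in the first reaction and about 0.0 kcal/mol in the second, is the low modes' treatment after Grimme.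

The two barriers lie within 1.0 kcal/mol of each other at both ends of the series, in electronic energy and in free energy (low modes after Grimme, 1 M). Zero-point energy changes the first reaction's barrier less the second's by -1.5, the step to enthalpy by 0.0, the step to free energy by +0.5 and the last step by -0.4 kcal/mol: -1.4 kcal/mol in all, from +0.5 kcal/mol in electronic energy to -0.9 kcal/mol in free energy (low modes after Grimme, 1 M); a plus raises the first reaction's barrier against the second's. The largest of the four parts is that of zero-point energy; among pairs of this kind (a hydrogen at the changing bonds in one reaction alone; both from one molecule to one) chosen as this one is, computed alike, in which one step leads at all, it is that step in 74 of every 100. Zero-point energy shifts the first reaction's barrier by -3.0 and the second reaction's by -1.5 kcal/mol; the lower of the two steps is the first reaction's.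

O13-H13, the bond that breaks, sits in the hydroxyl group on C2, the carbon that bears the ethynyl group in the drawn reactant.

Counted off the drawings, the first reaction has eight bonds to hydrogen at its start and the second nine. Above 2,500 cm-1 the first reaction has eight modes in the reactant and seven at the saddle point, the second nine and nine; in both the first count equals the number of bonds to hydrogen atoms; the first reaction has one such mode fewer at its saddle point and one bond to hydrogen that breaks, O13-H13; the second reaction has none fewer and none that breaks.

The modes above 2,500 cm-1 move the first reaction's barrier by -5.2 and the second's by -0.3 kcal/mol: the first reaction's part is the lower; all other modes together move the first's by +2.2 and the second's by -1.2 kcal/mol.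

The zero-point step is the lower where a hydrogen is among the atoms whose bonds form or break, as in 79 of 100 pairs of this kind; here every pair of the kind is counted, whichever step leads, and only the two zero-point steps are compared.

The modes above 2,500 cm-1 are the stretches of the bonds to hydrogen; in the first reaction the hydrogen whose bond breaks has no such stretch at the saddle point, and that stretch's zero-point energy comes off the barrier; of the gap of 4.9 kcal/mol that the modes above 2,500 cm-1 put between the two zero-point steps, all other modes together close 3.4 kcal/mol again.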